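Start with what you can read off the drawing of `N[C:1](N)=[CH:4]C[C:2](=O)[OH:5]>>N[C:1](N)([OH:5])[C@@H:4]1C[C:2]1=O`: C1 carries two amino groups, and C2 is the carbonyl carbon of a carboxylic acid whose hydroxyl oxygen is O5. In this step, as in every member of its class, a carbon-carbon bond forms, a carbon-oxygen bond forms, a carbon-oxygen bond breaks and a carbon-carbon double bond becomes a single bond; the members are steps that start from one molecule, all from a public data set and recomputed here. Of a structure only the changing bonds, and which of them have an atom in common, decide on membership; 10 non-hydrogen atoms is the largest member's size. Now back to your drawing. What is the reactant? It is an open-chain unsaturated carboxylic acid: C1 is double-bonded to C4, C4 carries one hydrogen, and a methylene group links C4 to C2. Which bonds change? The new bond C2-C4 forms. The bond C2-O5 breaks, and O5 is taken up by C1 as C1-O5 forms. C1-C4 drops to a single bond. At the saddle point, C1, C4, C2 and O5 form a ring of four atoms. What do you get? One molecule goes in and one comes out, an isomer of it. The product is a ketone in a three-membered ring made of C2, C4 and the methylene carbon, with C2 as its carbonyl carbon. C1 now bears two amino groups and a hydroxyl group and is attached to the ring at C4, which is drawn as a stereocentre. Both barriers are electronic energies in the gas phase, counted from the minimum at the reactant end of the path, on geometries from B3LYP-D3(BJ)/def2-SVP. From M06-2X/def2-TZVP to ωB97M-V/def2-TZVP this step's barrier goes from 72.2 kcal/mol to 69.5 kcal/mol: by -2.7 kcal/mol. The 125 steps of its class computed alike show -2.7 kcal/mol in the median for that change, eight of ten between -3.8 kcal/mol and -1.8 kcal/mol: this step lies inside that span. For a next step computed alike expect the barrier at ωB97M-V/def2-TZVP within 1.1 kcal/mol of its barrier at M06-2X/def2-TZVP plus the class's median: the sum lay that near in eight of ten or more of the steps counted. Left as it stands, this step's 72.2 kcal/mol at M06-2X/def2-TZVP lies 2.7 kcal/mol from its barrier at ωB97M-V/def2-TZVP; once the median is added the distance is 0.0 kcal/mol (the sum: 69.5 kcal/mol): within the allowance. This step belongs to the 125 steps counted.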